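`[CH:9]#[N+:3][CH2-:7].Clc1cccc([C:2]#[CH:4])c1`

What is meant by the barrier of the step below, and which numbers can be quoted for one and the same saddle point?

Two bonds have to be made, C9-C2 and C7-C4, and none has to be broken, in the reaction `[CH:9]#[N+:3][CH2-:7].Clc1cccc([C:2]#[CH:4])c1>>Clc1cccc([C:2]2=[CH:4][CH2:7][N:3]=[CH:9]2)c1`. The ylide `[CH:9]#[N+:3][CH2-:7]` brings its two carbon ends, C9 and C7, and the alkyne `[CH:4]#[C:2]c1cccc(Cl)c1` brings C2 and C4. C9 ends up bonded to C2, the carbon that bears the chlorinated benzene ring, and C7 ends up bonded to C4, the terminal carbon. C2-C4 is drawn triple in the alkyne and double in the product, and N3-C9 is drawn triple in the ylide and double in the product. C7 and C9 are both bonded to N3, so a ring closes. The product `Clc1cccc(C2=CCN=C2)c1` has a five-membered ring. As drawn, from left to right, this step is a 1,3-dipolar cycloaddition of a nitrile ylide to an alkyne.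

A saddle point lies between these two ends of the path. How high does it stand? Which kind of energy is being quoted, and from which zero is it counted?

What follows is electronic energy at ωB97M-V/def2-TZVP on geometries from B3LYP-D3(BJ)/def2-SVP in the gas phase wherever nothing else is named, with each barrier counted from the separated molecules. The bare electronic energy comes first, and here the step has an 8.8 kcal/mol barrier in electronic energy above the separated molecules at ωB97M-V/def2-TZVP//B3LYP-D3(BJ)/def2-SVP in the gas phase. With zero-point energy included, the calculation shows a 9.6 kcal/mol barrier in electronic energy with zero-point energy above the separated molecules at ωB97M-V/def2-TZVP//B3LYP-D3(BJ)/def2-SVP in the gas phase. Enthalpy is the next kind along the way, and there the step has a 9.2 kcal/mol barrier in enthalpy above the separated molecules at ωB97M-V/def2-TZVP//B3LYP-D3(BJ)/def2-SVP in the gas phase.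

The free energy of activation is the difference in Gibbs free energy between the transition state and the reactants, each taken in a stated standard state at a stated temperature. The harmonic treatment of all modes yields a 20.3 kcal/mol barrier in free energy (harmonic, 1 atm) above the separated molecules at ωB97M-V/def2-TZVP//B3LYP-D3(BJ)/def2-SVP in the gas phase. The treatment of the low modes is the next choice, and it leads to a 21.4 kcal/mol barrier in free energy (low modes after Grimme, 1 atm) above the separated molecules at ωB97M-V/def2-TZVP//B3LYP-D3(BJ)/def2-SVP in the gas phase. The standard state is the remaining choice. The harmonic treatment then comes to an 18.4 kcal/mol barrier in free energy (harmonic, 1 M) above the separated molecules at ωB97M-V/def2-TZVP//B3LYP-D3(BJ)/def2-SVP in the gas phase. The treatment of the low modes, at that same standard state, comes to a 19.5 kcal/mol barrier in free energy (low modes after Grimme, 1 M) above the separated molecules at ωB97M-V/def2-TZVP//B3LYP-D3(BJ)/def2-SVP in the gas phase.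

All of these counts start from the separated molecules. The path also has a complex of the two partners at its reactant end, and this complex is a second zero. From that complex the climb is a 12.3 kcal/mol barrier in electronic energy above the complex of the two partners at ωB97M-V/def2-TZVP//B3LYP-D3(BJ)/def2-SVP in the gas phase. The corresponding count in free energy, with the same low-mode treatment and standard state as above, is a 13.9 kcal/mol barrier in free energy (low modes after Grimme, 1 M) above the complex of the two partners at ωB97M-V/def2-TZVP//B3LYP-D3(BJ)/def2-SVP in the gas phase.

How far apart do the two zeros lie? Counted from the complex of the two partners the barrier in electronic energy at B3LYP-D3(BJ)/def2-SVP in the gas phase is 5.5 kcal/mol higher than counted from the separated molecules. The depth of the complex is no sharp number here: in a double-zeta basis close partners borrow each other's basis functions, and that lowers both the complex and the transition state by a few kcal/mol against the separated molecules.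

Where does the step lead? The step has a -91.6 kcal/mol reaction energy in electronic energy between the minima at the two ends of the path at ωB97M-V/def2-TZVP//B3LYP-D3(BJ)/def2-SVP in the gas phase. The path shows a -86.7 kcal/mol reaction energy in electronic energy between the minima at the two ends of the path at B3LYP-D3(BJ)/def2-SVP in the gas phase.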